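`O=[C:9]1[CH2:4]/[C:5](=C/OC(F)(F)F)[O:8]1>>O=[C:9]=[O:8].FC(F)(F)OC=[C:5]=[CH2:4]`

`O=[C:9]1[CH2:4]/[C:5](=C/c2ccoc2)[O:8]1>>O=[C:9]=[O:8].C(c1ccoc1)=[C:5]=[CH2:4]`

Each of the two reactions drawn here, read from left to right, is a loss of carbon dioxide from a 4-alkylidene beta-lactone to an allene.

The trifluoromethoxy member and the 3-furyl member share one core: a four-membered lactone ring of C9, C4, C5 and O8. C9 is the carbonyl carbon and carries an oxygen outside the ring, C4 is a methylene carbon between C9 and C5, and O8 is the ring oxygen, bonded to C9 and C5. C5 also carries a double bond to an unlabelled methine carbon outside the ring. The same bonds change in both reactions. C4-C9 and O8-C5 break, and no bond forms between atoms that start apart. C4-C5 rises to a double bond, and C9-O8 rises to a double bond. The one changed group stands on the methine carbon: in the trifluoromethoxy member it is the trifluoromethoxy group, bound through its oxygen, and in the 3-furyl member it is the 3-furyl group, a five-membered ring of four carbons and one oxygen, bound through a ring carbon. The methine carbon is next to the reacting atom C5, and its own bond to the group stays intact. C9 and O8, with the carbonyl oxygen, become carbon dioxide in both reactions. C4 and C5 become the terminal and central carbons of an allene, and the methine carbon, with its group, forms the other end.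

Either member's barrier starts from the reactant at its lowest located minimum; two barriers that lie 1.0 kcal/mol or less apart count as too close to call; the numbers compared are electronic energies in the gas phase; no structure is optimised anew for either level: the geometries are those of B3LYP-D3(BJ)/def2-SVP.

The trifluoromethoxy member's barrier stands at 54.5 kcal/mol and the 3-furyl member's at 47.2 kcal/mol at B3LYP-D3(BJ)/def2-SVP; the 3-furyl member's is the lower by 7.3 kcal/mol.

For the trifluoromethoxy member the barrier at B3LYP-D3(BJ)/def2-TZVP is 52.3 kcal/mol, for the 3-furyl member it is 44.1 kcal/mol: the two lie 8.2 kcal/mol apart, and the 3-furyl member has the lower barrier.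

Going from B3LYP-D3(BJ)/def2-SVP to B3LYP-D3(BJ)/def2-TZVP, the barrier of the trifluoromethoxy member moves by -2.2 kcal/mol, that of the 3-furyl member by -3.1 kcal/mol; with its sign, as the 3-furyl member's barrier less the trifluoromethoxy member's, the gap reads -7.3 kcal/mol and then -8.2 kcal/mol: a move of 0.9 kcal/mol.

Among 48 counted pairs that 48 reactions of the class form, by size, the median move is 3.6 kcal/mol for a barrier and 0.3 kcal/mol for a gap, and eight gaps of ten move by 1.0 kcal/mol or less; counted over the 35 pairs whose gap is called at B3LYP-D3(BJ)/def2-SVP: the same order at B3LYP-D3(BJ)/def2-TZVP in 32, the other order in none, too close to call in 3; this pair is one of those counted.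

With a further pair of the class in view, the gap at B3LYP-D3(BJ)/def2-TZVP is estimated as the gap at B3LYP-D3(BJ)/def2-SVP, plus or minus 1.0 kcal/mol in eight cases of ten; against a gap's 0.3 kcal/mol, a barrier's own median move is 3.6 kcal/mol: twice as much or more; the 1.0 kcal/mol comes from the spread of the gaps' moves and holds nothing of the error of either level.

Worked on this pair: a move of 0.9 kcal/mol, within the 1.0 kcal/mol that eight of ten keep; the pair's order holds: the 3-furyl member has the lower barrier at B3LYP-D3(BJ)/def2-SVP and at B3LYP-D3(BJ)/def2-TZVP.

How often such an estimate holds was counted on some computed cases of the class; for further cases it may hold less often.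

B3LYP-D3(BJ)/def2-TZVP puts the barriers too low: on the same geometries ωB97M-V/def2-TZVP gives 58.8 kcal/mol for the trifluoromethoxy member and 51.2 kcal/mol for the 3-furyl member.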